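`O=C1C[NH:6][CH2:1][NH:3][C:5]1=O`

Two nitrogens flank the methylene carbon C1, and one of them, N3, also carries the carbonyl carbon C5, in the step `O=C1C[NH:6][CH2:1][NH:3][C:5]1=O>>[NH:3]=[CH2:1].O=C1C[NH:6][C:5]1=O`. This step is classed by the bonds that change in it: a carbon-nitrogen bond forms, two carbon-nitrogen bonds break and a carbon-nitrogen single bond becomes a double bond; the other members are steps that start from one molecule, taken from a public data set and computed anew, that share this pattern. The sorting looks at the changing bonds and at which of them share an atom, at nothing beyond in the molecule; the members hold up to 10 non-hydrogen atoms. The reactant `O=C1C[NH:6][CH2:1][NH:3][C:5]1=O` is a six-membered ring that holds N3 and N6, each bearing one hydrogen, with C1 as the ring atom between them. N3 is an amide nitrogen: C5 bears a carbonyl oxygen and is joined to a second carbonyl carbon, which is linked through a methylene group to N6. N6 is an amine nitrogen, bonded to C1 and to that methylene group. In the step, N3-C5 breaks and C1-N6 breaks, and the atoms C1 and N3 leave the ring. N6-C5 forms, and C1-N3 rises to a double bond. The reacting atoms N3, C1, N6 and C5 form a ring of four atoms at the saddle point. The products are `[CH2:1]=[NH:3]`, in which C1 bears two hydrogens and N3 one, and `O=C1C[NH:6][C:5]1=O`, a four-membered ring with two adjacent carbonyl groups, in which N6 is now an amide nitrogen on C5. Electronic energies in the gas phase, barriers from the minimum at the reactant end of the path; both levels on geometries from B3LYP-D3(BJ)/def2-SVP. +0.2 kcal/mol: by so much this step's barrier moves from B3LYP-D3(BJ)/def2-SVP, 75.8 kcal/mol, to ωB97M-V/def2-TZVP, 76.0 kcal/mol. That move has a median of +0.1 kcal/mol in its class (162 steps computed alike) and runs from -2.4 kcal/mol to +4.5 kcal/mol in eight of ten: this step lies inside that span. The class's median move is small, +0.1 kcal/mol, so it is the allowance that counts; what carries over to a next step computed alike is the barrier at B3LYP-D3(BJ)/def2-SVP plus the class's median, with an allowance of 4.4 kcal/mol, as an estimate of the barrier at ωB97M-V/def2-TZVP: eight of ten or more of the counted steps lay inside. This step's own barriers, 75.8 kcal/mol at B3LYP-D3(BJ)/def2-SVP and 76.0 kcal/mol at ωB97M-V/def2-TZVP, differ by 0.2 kcal/mol; adding the median gives 75.9 kcal/mol and leaves 0.1 kcal/mol: within the allowance. This step belongs to the 162 steps counted.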